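Student: When this compound loses its amine, which bonds change, and where does the carbon group end up?

Tutor: Let us begin with the drawing itself, `C[N+:7](C)(C)[N-:5][C:6](=[O:8])[CH2:3]c1cc(F)cc(F)c1>>C[N:7](C)C.Fc1cc(F)cc([CH2:3][N:5]=[C:6]=[O:8])c1`. On the left, N7 carries three methyl groups and a formal positive charge. Its neighbour N5 carries a formal negative charge and is bonded to C6. That atom is a carbonyl carbon, double-bonded to O8, and its other substituent is the methylene carbon C3. C3 in turn bears a benzene ring with two fluorine atoms on it. The step drawn here, read from left to right, is a Curtius-type rearrangement of an N-acyl aminimide, the carbon group passing from the acyl carbon to nitrogen as the tertiary amine leaves.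

Now compare the two sides atom by atom. On the right stand the amine `C[N:7](C)C`, which holds N7 and its three methyl groups, and the isocyanate `[O:8]=[C:6]=[N:5][CH2:3]c1cc(F)cc(F)c1`, in which C3 is bonded to N5 and C6 stands between N5 and O8. One bond forms and two break: C3-N5 forms, C3-C6 breaks and N5-N7 breaks. C6-N5 rises to a double bond. Notice that the ring stays on C3 throughout the drawing, and that C3 exchanges a carbon neighbour for a nitrogen one. The drawing leaves the energies open, and also the sequence of these changes, so those are the things to follow along the path.

Two conventions go with the numbers. For the energies, the level is B3LYP-D3(BJ)/def2-SVP in the gas phase, the energies are given in electronic energy and a barrier is counted from the minimum at the reactant end of the path, unless something else is named. For the bonds, the bond orders are of Wiberg's kind, in the IAO basis.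

The atoms to watch are C3, C6, N5 and N7. 2% of the way along the stretch of the path in which the bonds change, the electronic energy at B3LYP-D3(BJ)/def2-SVP in the gas phase lies 10.0 kcal/mol above the minimum at the reactant end of the path; C3-N5 measures 2.35 Å (bond order 0.03), C3-C6 measures 1.58 Å (0.89), N5-N7 measures 1.64 Å (0.84).

How high is the barrier that the molecule has to cross? The calculation finds a barrier that comes to 32.3 kcal/mol in electronic energy above the minimum at the reactant end of the path at B3LYP-D3(BJ)/def2-SVP in the gas phase. Beside it stands a barrier that comes to 38.1 kcal/mol in electronic energy above the minimum at the reactant end of the path at ωB97M-V/def2-TZVP//B3LYP-D3(BJ)/def2-SVP in the gas phase.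

Where does the transition state lie? 43% of the stretch of the path in which the bonds change lies before the transition state. Judged by how far the bond changes have come at the transition state, 52% on average (under 40% early, over 60% late), the transition state is central; the per cent of the stretch says where it lies on the way, which is another measure.

Now look again at C3, N5 and N7. 43% of the way along the stretch of the path in which the bonds change, the electronic energy at B3LYP-D3(BJ)/def2-SVP in the gas phase lies 32.3 kcal/mol above the minimum at the reactant end of the path; C3-N5 measures 2.08 Å (bond order 0.30), C3-C6 measures 1.85 Å (0.44), N5-N7 measures 2.19 Å (0.25). From the point at 43% of that stretch the energy has 57.4 kcal/mol yet to fall to the minimum at the product end of the path. The step has a reaction energy that comes to -25.1 kcal/mol in electronic energy between the minima at the two ends of the path at B3LYP-D3(BJ)/def2-SVP in the gas phase.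

Do the bonds change together or one after the other? Along the path C3-N5 lags behind N5-N7. N5-N7 is half changed at 30% of the stretch of the path in which the bonds change, C3-C6 is half changed at 41% of that stretch, and C3-N5 is half changed at 58% of that stretch. The path runs in one stage.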